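The 3-cyanophenyl member is `C[N+:7]([B-:9](F)(F)[CH2:6][C:3](c1cccc(C#N)c1)=[CH2:4])=[CH2:1]>>C[N:7]([B:9](F)F)[CH2:1][CH2:4][C:3](c1cccc(C#N)c1)=[CH2:6]`, and the cyano member is `C[N+:7]([B-:9](F)(F)[CH2:6][C:3](C#N)=[CH2:4])=[CH2:1]>>C[N:7]([B:9](F)F)[CH2:1][CH2:4][C:3](C#N)=[CH2:6]`. The two reactions shown share their class: either one, taken from left to right as drawn, is a transfer of the allyl group from boron to the imine carbon within the adduct of an allylborane with an imine, over a ring of six, giving an aminoborane.

The single change between the two members stands on C3: the 3-cyanophenyl member carries a 3-cyanophenyl group there, the cyano member a cyano group. The left-hand side of each reaction is one molecule with a formal positive charge on N7 and a formal negative charge on B9. N7 is joined to B9 and to a methyl group, and it is doubly bonded to the methylene carbon C1. B9 bears two fluorine atoms and the allyl group, attached through its methylene carbon C6; C6 is bonded to C3, and C3 is doubly bonded to the terminal carbon C4. The right-hand side of each reaction is also one molecule, a formally neutral aminoborane. It has a new single bond C4-C1, and the bond C6-B9 is gone. C4-C3 drops to a single bond, and C3-C6 rises to a double bond, which leaves C6 as the terminal methylene carbon. N7-C1 drops to a single bond, so that a chain of C3, C4, C1 and N7 runs from the alkene carbon to nitrogen. On each side the changed group stands on C3, an atom whose bonds change, and C3 is next to C4 of the new bond and to C6 of the lost bond.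

Right-hand side less left-hand side, taken between the reactant and the product, each at its lowest located minimum: that is either member's reaction energy; neither kind of energy has structures of its own: structures and harmonic frequencies are those of B3LYP-D3(BJ)/def2-SVP; reaction energies are ranked with their signs, the more negative being the lower, and not ranked at 1.0 kcal/mol or less apart; what is compared throughout is the reaction energy at B3LYP-D3(BJ)/def2-SVP in the gas phase; zero-point correction means adding, for each molecule, the energy that its harmonic vibrations keep at absolute zero. In electronic energy the 3-cyanophenyl member shows a reaction energy of -24.0 kcal/mol, the cyano member one of -20.4 kcal/mol; the difference comes to 3.6 kcal/mol, and the lower value belongs to the 3-cyanophenyl member. The reaction energies in the zero-point-corrected energy are -22.2 kcal/mol (the 3-cyanophenyl member) and -18.6 kcal/mol (the cyano member); the difference comes to 3.6 kcal/mol, and the lower value belongs to the 3-cyanophenyl member. Subtracting the 3-cyanophenyl member's reaction energy from the cyano member's gives the energy of a formal exchange: the cyano member's reaction forwards, the 3-cyanophenyl member's backwards. The 3-cyanophenyl member's reaction energy shifts by +1.8 kcal/mol between electronic energy and the zero-point-corrected energy; the cyano member's shifts by +1.8 kcal/mol: the difference stays at +3.6 kcal/mol, the same to the tenth. For 182 counted pairs from 134 reactions of the class, this change of the kind of energy shifts a reaction energy by 1.8 kcal/mol and the difference within a pair by 0.1 kcal/mol, median sizes; in eight pairs out of ten the difference changes by at most 0.2 kcal/mol; 102 pairs can be ranked in electronic energy, and in the zero-point-corrected energy the ranking is unchanged in 97, reversed in none and lost, as too close, in 5; this pair was itself counted for the class. For one more pair from the class, take the difference in the zero-point-corrected energy to be its value in electronic energy: within 0.2 kcal/mol of that value eight times out of ten; of the 102 ranked pairs the ranking survives in 97; one reaction energy alone shifts by 1.8 kcal/mol in the median, at least double the 0.1 kcal/mol of a difference; agreement between the two settings is counted; the accuracy of the harmonic treatment is a separate matter. The rule holds exactly here: the difference is the same to the tenth at both settings; the ranking is the same both times: the 3-cyanophenyl member lies lower in electronic energy and in the zero-point-corrected energy.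

How often such an estimate holds was counted on some computed cases of the class; for further cases it may hold less often.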